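`c12ccc(cc2S(=O)(=O)N(C)[C:6](=[C:2]1[C:7](=[O:8])[NH:5][c:4]1sc(c[n:3]1)C)O)Cl`

A: On one flank of the moving bond sits a thiazole ring, joined through C4 to N5, which also carries H5. The ring holds N3 and a sulfur beside C4, and it bears a methyl group. On the other flank sits the carbonyl C7-O8, joined through C7 to C2 of a sulfonyl-containing ring fused to a chlorinated benzene. C2 is double-bonded to C6, and C6 bears a hydroxyl group.

`c12ccc(cc2S(=O)(=O)N(C)[C:6](=[C:2]1[C:7](=[O:8])[NH:5][c:4]1sc(c[n:3]1)C)O)Cl`

B: The moving part is C7-N5, with the thiazole end turning against the acyl end. The step is a rotation about the bond from carbon to nitrogen of an N-aryl amide.

A: Where do the geometries and energies come from?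

B: Geometries and energies are those of a neural network potential named OrbMol v2.

A: Tell the forecast first, as it was made from the drawing and the motion alone.

B: The forecaster began with an ordinary amide arrangement, with C4 on the side of O8, the thiazole sulfur resting against O8 in a mildly attractive contact, N3 and H5 facing the nearby hydrogen of the benzene ring, and the hydroxyl on C6 donating a strong hydrogen bond to O8 that held the acyl group almost flat. Turning about C7-N5 broke the overlap of the nitrogen lone pair with the carbonyl, and the forecaster judged the amide resonance somewhat weak from the outset, with the acyl group already fed by the enol and the nitrogen also sharing with the electron-poor thiazole. The strengthened hydrogen bond to O8 offset part of that weakness, and the hydroxyl contact was thought to survive the turn but to fade at the saddle, when O8 lost donation from nitrogen. Those reasons pointed to a barrier of middling height for an amide. At the end, with H5 facing O8, the thiazole was pushed toward C2 and the benzene hydrogen, a serious clash that forced the ring out of plane. The sulfur-oxygen contact and the contact between N3 and that hydrogen were lost as well, which placed the end clearly uphill. At the saddle, the forecaster pictured C7-N5 stretched almost to a single bond.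

A: Now the calculation. Gas-phase electronic energy is meant, counted from the first minimum.

B: It finds an 18.6 kcal/mol barrier.

A: One starting conformer underlies the barrier.

B: The end lies 4.8 kcal/mol above the start, which leaves 13.8 kcal/mol for the reverse step.

A: What happens along the turning bond and its carbonyl?

B: C7-N5 comes to 1.44 Å at the saddle, against 1.36 Å in the first minimum and 1.38 Å in the second minimum. At the transition state C7-O8 stands at 1.24 Å; it is 1.25 Å in the first minimum and 1.24 Å in the second minimum.

A: Which atoms stand beside O8 along the way?

B: The side of O8 is held by C4 in the first minimum and by H5 in the second minimum. At the saddle point the dihedral angle O8-C7-N5-H5 comes to 82°; it is about -170° in the first minimum and about 5° in the second minimum. At the transition state the dihedral angle O8-C7-N5-C4 comes to -50°; it is about 5° in the first minimum and about -150° in the second minimum. At the transition state C4 and H5 straddle the carbonyl plane and lean toward O8.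

A: What does the geometry at N5 do?

B: In the first minimum the sum of the three bond angles at N5 is 360°, at the transition state about 340°, in the second minimum 354°.

A: Do the neighbouring bonds take part?

B: C4-N5 turns as well on the way. The departure from flat about C4-N5 is about 0° in the first minimum, about 40° in the transition state and about 25° in the second minimum. At the transition state the departure from flat about C7-C2 comes to about 5°; it is about 20° in the first minimum and about 20° in the second minimum.

A: Which other path is open to this bond?

B: Just one of the two paths over the top was computed.

A: What was the model trained to reproduce?

B: The potential approximates ωB97M-V with def2-TZVPD.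

A: Now set the forecast beside these results, item by item.

B: The guess for the barrier, 16.5 kcal/mol, lay 2.1 kcal/mol too low. The guess for end minus start, 7.5 kcal/mol, came out 2.7 kcal/mol too high. For the axis at the saddle point the guess, 1.44 Å, equals what was computed.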